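How far along its path does the saddle point of this step lie, and where does that place it among steps of its own kind?

Let us begin at the reactant end of the path, before any bond has started to change. The step as drawn is `C[Si](C)(C)C[CH2:1][C:5]Cl>>C[Si](C)(C)C/[CH:1]=[CH:5]\Cl`. The step drawn here, read from left to right, is a 1,2-shift of hydrogen in a singlet carbene.

Take the left-hand structure atom by atom, walking along the chain from the silicon atom to the chlorine atom. The silicon atom carries three methyl groups, and its fourth bond goes to a methylene carbon. That methylene carbon has no label: its bonds stay as drawn on both sides of the step. Its next neighbour is C1, a second methylene carbon, which holds two hydrogens. One of these two is named H1, and it is the atom that travels. C1 is joined to C5, the carbene carbon. As drawn, C5 has two bonds, one to C1 and one to chlorine, and it holds no hydrogen. The reactant is therefore a carbene with a chlorine atom on one side and a trimethylsilylethyl chain on the other. Neither structure carries a formal charge.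

What sits at the two reacting carbons? On C5 sits the chlorine atom, directly on the carbon that receives the hydrogen. On C1 sits the trimethylsilylmethyl group, which places the silicon atom one carbon away from C1. The other hydrogen of C1 stays where it is.

Now the bonds. H1 goes from C1 to its neighbour C5. H1-C5 forms. H1-C1 breaks. C1-C5 rises to a double bond in the same step. The bonds to chlorine and to silicon stay as drawn.

The right-hand structure is the result of these changes: a chlorinated alkene, with C1 and C5 joined by the double bond. C1 now carries one hydrogen and the trimethylsilylmethyl group. C5 carries the former H1 and the chlorine atom, and so has three neighbours where the reactant gave it two. The two ends of the path are now clear, and the remaining question is where between them the saddle point stands.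

Energies are electronic, at B3LYP-D3(BJ)/def2-SVP in the gas phase, counted from the minimum at the reactant end of the path; how far a bond has come means the share made of its change in Wiberg bond order between the path's two ends. This step's barrier is 4.8 kcal/mol and its reaction energy -64.3 kcal/mol. The saddle point has H1-C5 at 1.39 Å (bond order 0.38) and H1-C1 at 1.26 Å (bond order 0.52). On the mean the two forming and breaking bonds have come 37% of their way at the saddle point; the 74 steps of its class computed alike show a median of 48%, eight of ten between 38% and 52%: this step lies at the lower edge of that span, within a point of its end. Up to a reaction energy of -53.6 kcal/mol, their median, these steps make up the more downhill half, with saddle points at a median of 44%; the other half at 51%: in this class the bonds have come less far at the saddle points of the more downhill steps; this step is of the more downhill half. Beside two other classes computed alike, from the most downhill on, each with its median reaction energy and the median of how far the bonds have come at its saddle points: this step's class, 74 steps: -53.6 kcal/mol, 48%; a rearrangement of an isocyanide to a nitrile, 195 steps: -19.3 kcal/mol, 61%; a loss of carbon dioxide from a 1,3,4-oxathiazol-2-one to a nitrile sulfide, 144 steps: +8.4 kcal/mol, 62%. A next step of this step's class has 10 points to allow for around the class's median: eight of ten or more of its steps keep within that; less far the more downhill that next step is.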